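`C[C:9](=O)[OH:4].C/[CH:8]=[CH:5]/N`

Let us draw the ring first: C9, C8, C5 and O4, the four reacting atoms that make up the ring at the saddle point. The acid `C[C:9](=O)[OH:4]` brings C9 and O4, which are bonded to each other at the start. The enamine `C/[CH:8]=[CH:5]/N` brings C8 and C5, the two ends of its double bond; C8 bears the methyl group and C5 bears the amino group.

Now we read off what has to happen to reach `C[C:9](=O)[CH:8](C)[CH:5](N)[OH:4]`. C9-C8 forms, and the acetyl carbon ends up attached to the carbon with the methyl group. O4-C5 forms, and the hydroxyl group lands on the carbon that already holds the nitrogen. C9-O4 breaks, so the acid is split into its acetyl part and its hydroxyl part. C5-C8 drops to a single bond. Two bonds made, one bond lost and one double bond given up, all inside that ring of four atoms, in the same step.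

The saddle point and the minima on both sides of it are optimised at B3LYP-D3(BJ)/def2-SVP in the gas phase, and every other level we look at is a single point on those structures. What we want to ask is this. How high is the climb at the level that gave the geometries? What do the other three levels give for it? And how does the number move from one level to the next?

Before any number goes on the board, the convention: energies are given in electronic energy at B3LYP-D3(BJ)/def2-SVP in the gas phase, unless something else is named, and a barrier is counted from the separated molecules.

We take the levels in the order of their names, beginning with the geometry's own. The calculation gives the following for this step: keeping the structures of the saddle point and of the minima on both sides as B3LYP-D3(BJ)/def2-SVP gave them, the barrier in electronic energy above the separated molecules in the gas phase is 38.1 kcal/mol at B3LYP-D3(BJ)/def2-SVP, 44.7 kcal/mol at B3LYP/def2-SVP, 43.7 kcal/mol at M06-2X/def2-TZVP and 40.9 kcal/mol at ωB97M-V/def2-TZVP.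

Then we write the shifts against the geometry's own level, in the same order. Leaving out the dispersion term comes first: going from B3LYP-D3(BJ)/def2-SVP to B3LYP/def2-SVP//B3LYP-D3(BJ)/def2-SVP, in electronic energy in the gas phase, raises the barrier, counted from the separated molecules, by 6.6 kcal/mol. For the next level on the board, going from B3LYP-D3(BJ)/def2-SVP to M06-2X/def2-TZVP//B3LYP-D3(BJ)/def2-SVP, in electronic energy in the gas phase, raises the barrier, counted from the separated molecules, by 5.5 kcal/mol. And for the remaining one, going from B3LYP-D3(BJ)/def2-SVP to ωB97M-V/def2-TZVP//B3LYP-D3(BJ)/def2-SVP, in electronic energy in the gas phase, raises the barrier, counted from the separated molecules, by 2.8 kcal/mol.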